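`C/[N:3]=[N+:9](\C)[N-:6]C(=O)C(F)(F)F.C1CC1[CH:7]=[CH2:8]>>C[N:3]1[N:9](C)[N:6](C(=O)C(F)(F)F)[C@@H:7](C2CC2)[CH2:8]1`

`CC(=O)[N-:6]/[N+:9](C)=[N:3]/C.C1CC1[CH:7]=[CH2:8]>>CC(=O)[N:6]1[N:9](C)[N:3](C)[CH2:8][C@@H:7]1C1CC1`

Each of the two reactions drawn here, read from left to right, is a 1,3-dipolar cycloaddition of an azimine to an alkene.

Single change between the two structures: the group on N6, trifluoroacetyl in the trifluoroacetyl member and acetyl in the acetyl member. Both are acyl groups, bonded to N6 through their carbonyl carbon; that carbon carries a trifluoromethyl group in one and a methyl group in the other. Everything else in the drawings is shared, and one description does for both. The azimine is a chain of three nitrogens: N3, N9 and N6. N3 carries a methyl group and is double-bonded to N9. N9 carries another methyl group and a formal positive charge. N6 carries the formal negative charge and the acyl group. The alkene has a cyclopropyl ring on C7, and C8 is its bare methylene end. Two bonds form: N3-C8 and N6-C7. No bond is drawn as breaking. N3-N9 drops to a single bond, and C8-C7 drops to a single bond. Note for later: the changed group stands directly on N6, an end atom of the nitrogen chain and one partner in the new bond N6-C7. The products are saturated five-membered rings, running N3, N9, N6, C7, C8, with no formal charges. They carry methyl groups on N3 and N9, the acyl group on N6, and the intact cyclopropyl ring on C7.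

The level B3LYP-D3(BJ)/def2-SVP and the gas phase apply to every barrier here; no lower barrier is named where the two lie within 1.0 kcal/mol; both kinds of energy rest on the geometries computed at B3LYP-D3(BJ)/def2-SVP, and the harmonic frequencies are computed there too; the two barriers have the same kind of zero: the separated molecules; for the free energies every molecule counts as an ideal gas at 1 atm and 298.15 K; from two separated molecules a barrier in free energy also counts the free motion that is lost when the two move as one at the saddle point, which the electronic energy leaves out. The members are compared by their exo transition states, and the endo ones are left out.

In electronic energy, the trifluoroacetyl member has a barrier of 2.4 kcal/mol and the acetyl member one of 5.2 kcal/mol; between the two lies a gap of 2.8 kcal/mol, the trifluoroacetyl member being the lower.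

In free energy the barrier is 18.8 kcal/mol for the trifluoroacetyl member and 20.9 kcal/mol for the acetyl member; the gap is 2.1 kcal/mol, and the lower barrier is the trifluoroacetyl member's.

Going from electronic energy to free energy, the barrier of the trifluoroacetyl member moves by +16.4 kcal/mol, that of the acetyl member by +15.7 kcal/mol: the gap (the acetyl member's barrier less the trifluoroacetyl member's) goes from +2.8 kcal/mol to +2.1 kcal/mol and so moves by 0.7 kcal/mol.

Across 192 counted pairs of 165 reactions in this class, a gap moves by 0.5 kcal/mol in the median where a barrier moves by 15.6 kcal/mol (sizes alone), and by 0.9 kcal/mol or less in eight pairs of ten; where the gap is called in electronic energy, in 120 pairs, the order holds in free energy in 101, turns in none and is too close to call in 19; this pair is among those counted.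

When a further pair of the class is taken up, what the gap is in electronic energy serves as the estimate in free energy, and eight of ten stay within 0.9 kcal/mol of that; a single barrier is another matter: its median move, 15.6 kcal/mol, is at least twice the gap's, 0.5 kcal/mol; how true the harmonic treatment is lies outside these numbers.

For this pair the gap's move is 0.7 kcal/mol: within the 0.9 kcal/mol that covers eight cases of ten; the order of the two holds, with the trifluoroacetyl member the lower in electronic energy as in free energy.

How often such an estimate holds was counted on some computed cases of the class; for further cases it may hold less often.

B3LYP-D3(BJ)/def2-SVP puts the electronic barriers too low: on the same geometries ωB97M-V/def2-TZVP gives 11.3 kcal/mol for the trifluoroacetyl member and 12.4 kcal/mol for the acetyl member. In free energy, by the same corrections as above, they become 27.7 kcal/mol for the trifluoroacetyl member and 28.1 kcal/mol for the acetyl member, so there the two barriers are too close to rank.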